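No new bond has to be made in `CO[C:1]1=[C:4](C)[C@@H:5]2[C:11](C)=[CH:10][C@H:8]1[C:2](=O)[O:7]2>>CO[c:1]1[cH:8][cH:10][c:11](C)[cH:5][c:4]1C.O=[C:2]=[O:7]`, and two have to break: C8-C2 and C5-O7. Read the left side as a bridged cage. C5 and C8 are the two bridgeheads, each with one hydrogen, and three bridges of two atoms each run between them. One bridge is the double bond C1-C4, with the methoxy group on C1 and a methyl group on C4. Another is the double bond C10-C11, with a methyl group on C11 and a hydrogen on C10. The third is the lactone link: O7 is bonded to C5, C2 is bonded to C8, and C2 carries the carbonyl oxygen. Take away that third bridge and a six-membered ring of carbon atoms remains: C1, C4, C5, C11, C10 and C8. Once C8-C2 and C5-O7 break, C2 and O7 come away still bonded to each other, and O7-C2 rises to a double bond, so the fragment is carbon dioxide. In the ring, C8-C10, C8-C1, C11-C5 and C5-C4 gain double-bond character. C1-C4 and C10-C11 are drawn as double bonds on the left and as ring bonds of the product on the right. The ring product is `CO[c:1]1[cH:8][cH:10][c:11](C)[cH:5][c:4]1C`, with the methoxy group on C1, a methyl group next to it on C4, and the other methyl group on C11, across the ring from C1. No hydrogen moves: those on C5, C8 and C10 are the ring hydrogens of the product. How high is the pass from `COC1=C(C)[C@H]2OC(=O)[C@@H]1C=C2C` to these two products?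

Each number in a solvent rests on single points at the gas-phase geometries, in electronic energy at B3LYP-D3(BJ)/def2-SVP, and is set against the gas phase; the barrier is counted from the minimum at the reactant end of the path; up to 0.5 kcal/mol counts as about the same. As computed, the step has a barrier of 11.4 kcal/mol in the gas phase. With the conductor-like model, acetonitrile lowers the barrier by 1.5 kcal/mol; toluene lowers it by 0.8 kcal/mol. With SMD, acetonitrile lowers the barrier by 1.0 kcal/mol; toluene lowers it by 0.5 kcal/mol: the second counts as about the same as in the gas phase. The conductor-like model and SMD lie within 0.5 kcal/mol of each other in the barrier, for each solvent. By charge is meant the IAO charge. The labelled atoms are the ring carbons C1, C4, C5, C8, C10 and C11 as well as C2 and O7 of the lactone bridge; at them C8-C2 and C5-O7 break, O7-C2 rises to a double bond, C8-C10, C8-C1, C11-C5 and C5-C4 gain double-bond character, and C1-C4 and C10-C11 go from drawn double bonds to ring bonds of the product. The labelled atoms bear about as much charge, whatever its sign, at the transition state as at the reactant end of the path. In every 100 steps computed alike whose labelled atoms bear about as much charge, signs aside, at the transition state, acetonitrile in the conductor-like model lowers the barrier in 47, raises it in 18 and leaves it about the same in 35: this step belongs to the 47 with the lower barrier; in SMD acetonitrile lowers this step's barrier.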